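On the left of `COc1ccc([C:2](=[O:4])/[CH:3]=[CH:9]\[O:1][C:7](C)=O)cc1>>COc1ccc(/[C:2]([O:4][C:7](C)=O)=[CH:3]/[CH:9]=[O:1])cc1`, a para-methoxyphenyl group sits on the carbonyl carbon C2, which carries the ketone oxygen O4 and is bonded to the alkene carbon C3. C3 bears one hydrogen and is double-bonded to C9, which bears one hydrogen and the enol oxygen O1. O1 carries an acetyl group through its carbonyl carbon C7, and C7 bears a methyl group and its own carbonyl oxygen. Across the C3-C9 double bond, C2 and O1 stand cis. Both sides of the reaction hold the same atoms, and each of the two hydrogens stays on its carbon.

The step drawn here, read from left to right, is a 1,5-shift of an acyl group between the two oxygens of an enol ester of a 1,3-dicarbonyl compound.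

C7 is the atom that changes partners: O4-C7 forms and O1-C7 breaks. Its methyl group and carbonyl oxygen stay on it. One bond thus forms and one breaks, and the remaining four bonds, all in the chain from O4 to O1, change order only. O4-C2 drops to a single bond, and C2-C3 rises to a double bond. C3-C9 drops to a single bond, and C9-O1 rises to a double bond. The para-methoxyphenyl group takes no part in these changes and stays on C2. In the product, the acetyl group stands on O4, and C2 bears this acetoxy group, the aryl group and the new double bond to C3. C9 is now a formyl carbon with O1 as its carbonyl oxygen, and O4 and C9 stand cis across the C2-C3 double bond.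

Counted from the reactant at its lowest located minimum: electronic energies, gas phase, geometries from B3LYP-D3(BJ)/def2-SVP throughout. From B3LYP-D3(BJ)/def2-SVP to ωB97M-V/def2-TZVP this step's barrier goes from 12.8 kcal/mol to 16.2 kcal/mol: by +3.4 kcal/mol. Its class, 160 steps computed alike, has a median of +1.8 kcal/mol for that change, with eight of ten from +1.0 kcal/mol to +2.9 kcal/mol: this step lies over the upper end of that span. The barrier at B3LYP-D3(BJ)/def2-SVP with the class's median added came within 1.1 kcal/mol of the barrier at ωB97M-V/def2-TZVP in eight of ten or more of these steps: allow for as much on a next step of the class. Held against this step: the sum, 14.6 kcal/mol, lies 1.6 kcal/mol from the barrier at ωB97M-V/def2-TZVP, 16.2 kcal/mol: outside the allowance.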